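One bond has to break in `CC(=O)[N:3]1[CH2:6][CH:8]=[C:2]1c1ccccc1F>>CC(=O)/[N:3]=[C:2](\c1ccccc1F)[CH:8]=[CH2:6]`, namely N3-C6, and no bond between new partners has to form. The step drawn here, read from left to right, is a ring opening of N-acyl-2-azetines to N-acyl-1-azadienes. The reactant holds a four-membered ring made of one nitrogen and three carbons. In that ring, N3 is bonded to C2 and C6, while C2 and C8 share the double bond. N3 also carries the acetyl group, C2 carries the fluorinated phenyl ring, and C6 is a methylene end. Breaking N3-C6 turns the ring into an open chain running N3, C2, C8, C6. In the drawn product, N3-C2 rises to a double bond, C8-C6 rises to a double bond, and C2-C8 drops to a single bond.

What does the breaking bond look like at the saddle point? The optimised reactant has an N3-C6 distance of 1.48 Å at the reactant end of the path, and the optimised saddle point has an N3-C6 distance of 2.05 Å at the transition state. This structure has a single imaginary frequency of 655i cm-1. To follow the electrons through the opening, bond orders and charges are needed: bond orders are Wiberg bond orders in the IAO basis and charges are IAO charges, at B3LYP-D3(BJ)/def2-SVP. How far has the breaking bond travelled on this measure? In the calculation, N3-C6 stands at 48% of its change in bond order at the transition state, with N3-C6 with a bond order of 0.54. What do N3-C2, C8-C6 and C2-C8 look like at that point? The computed structure has N3-C2 with a bond order of 1.32, C8-C6 with a bond order of 1.36 and C2-C8 with a bond order of 1.43.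

Which end of the breaking bond takes up electron density as the two atoms part? For the nitrogen end, the calculation places -0.17 e on N3 at the reactant end of the path and -0.26 e on N3 at the transition state. For the carbon end, the corresponding values are -0.13 e on C6 at the reactant end of the path and -0.12 e on C6 at the transition state.

Where does this structure lie between reactant and product? This is a central transition state. Does anything interrupt the way there? Here, the path has a single stage.

How high is the climb, and where does the step end? For the energies, unless something else is named, barriers are counted from the minimum at the reactant end of the path and given in electronic energy, in the gas phase, at ωB97M-V/def2-TZVP//B3LYP-D3(BJ)/def2-SVP. The climb comes out as a barrier of 39.7 kcal/mol in electronic energy above the minimum at the reactant end of the path at ωB97M-V/def2-TZVP//B3LYP-D3(BJ)/def2-SVP in the gas phase. For the step as a whole, the computed result is a -7.4 kcal/mol reaction energy in electronic energy between the minima at the two ends of the path at ωB97M-V/def2-TZVP//B3LYP-D3(BJ)/def2-SVP in the gas phase.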